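How high is the barrier of this step, and which number should I quote for it?

Look first at the structures as drawn: `CC(C)(C)[N+:5](=[CH2:4])[O-:9].N#CC[C:3]#[CH:1]>>CC(C)(C)[N:5]1[CH2:4][C:3](CC#N)=[CH:1][O:9]1`. N5 bears a tert-butyl group and stands between O9 and the methylene carbon C4. C3, the inner carbon of the triple bond, carries a methylene group that ends in the cyano group, and C1 at the end of the triple bond carries a hydrogen. Two bonds form: C4-C3 and O9-C1. The product ring holds five atoms: N5, C4, C3, C1 and O9.

The step drawn here, read from left to right, is a 1,3-dipolar cycloaddition of a nitrone to an alkyne.

From these structures the forecaster reasoned that the methylene would keep the cyano group out of conjugation with the triple bond. The cyano group should then pull on the alkyne only weakly, which should ease the addition slightly. The tert-butyl group was expected to raise the barrier somewhat. The forecaster argued that the linear alkyne would have to bend. The double bond held in the new ring should cost some of the energy released. The forecaster judged that the sigma bonds gained should outweigh the pi bonds lost and make the step clearly downhill.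

Now for numbers, and one convention comes with them: unless the sentence names something else, read every energy as electronic energy at ωB97M-V/def2-TZVP on geometries from B3LYP-D3(BJ)/def2-SVP in the gas phase and every barrier as measured from the separated molecules. The calculation starts us with a barrier of 10.6 kcal/mol at ωB97M-V/def2-TZVP//B3LYP-D3(BJ)/def2-SVP in the gas phase, in electronic energy, above the separated molecules. For that barrier, the blind forecast of 14.0 kcal/mol for the barrier in electronic energy above the separated molecules at ωB97M-V/def2-TZVP//B3LYP-D3(BJ)/def2-SVP in the gas phase was 3.4 kcal/mol too high.

Every number from here on belongs to the same saddle point. Zero-point energy brings a barrier of 12.1 kcal/mol at ωB97M-V/def2-TZVP//B3LYP-D3(BJ)/def2-SVP in the gas phase, in electronic energy with zero-point energy, above the separated molecules. Enthalpy comes next, with a barrier of 11.5 kcal/mol at ωB97M-V/def2-TZVP//B3LYP-D3(BJ)/def2-SVP in the gas phase, in enthalpy, above the separated molecules. Free energy then has a barrier of 24.9 kcal/mol at ωB97M-V/def2-TZVP//B3LYP-D3(BJ)/def2-SVP in the gas phase, in free energy (harmonic, 1 atm), above the separated molecules.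

The treatment of low modes after Grimme gives each vibration an entropy between that of a harmonic oscillator and that of a free rotor, closer to the rotor the softer the vibration, while zero-point energy and enthalpy stay harmonic. That treatment yields a barrier of 25.6 kcal/mol at ωB97M-V/def2-TZVP//B3LYP-D3(BJ)/def2-SVP in the gas phase, in free energy (low modes after Grimme, 1 atm), above the separated molecules.

The standard state is the last thing to settle. The harmonic treatment there has a barrier of 23.1 kcal/mol at ωB97M-V/def2-TZVP//B3LYP-D3(BJ)/def2-SVP in the gas phase, in free energy (harmonic, 1 M), above the separated molecules. The treatment after Grimme has a barrier of 23.7 kcal/mol at ωB97M-V/def2-TZVP//B3LYP-D3(BJ)/def2-SVP in the gas phase, in free energy (low modes after Grimme, 1 M), above the separated molecules.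

So far every count has started from the separated molecules. The two partners also form a complex, and that minimum at the reactant end of the path is a starting point of its own. Counted from there, the step has a barrier of 18.2 kcal/mol at ωB97M-V/def2-TZVP//B3LYP-D3(BJ)/def2-SVP in the gas phase, in electronic energy, above the complex of the two partners. The same complex, in the treatment after Grimme, gives a barrier of 20.6 kcal/mol at ωB97M-V/def2-TZVP//B3LYP-D3(BJ)/def2-SVP in the gas phase, in free energy (low modes after Grimme, 1 M), above the complex of the two partners.

Last comes where the step leads. The path ends with a -44.8 kcal/mol reaction energy at ωB97M-V/def2-TZVP//B3LYP-D3(BJ)/def2-SVP in the gas phase, in electronic energy, between the minima at the two ends of the path. The same minima show a -42.5 kcal/mol reaction energy at B3LYP-D3(BJ)/def2-SVP in the gas phase, in electronic energy, between the minima at the two ends of the path. The calculation also finds a -52.3 kcal/mol reaction energy at ωB97M-V/def2-TZVP//B3LYP-D3(BJ)/def2-SVP in the gas phase, in electronic energy, between the separate, relaxed molecules of the two sides. The blind forecast of -33.0 kcal/mol for the reaction energy in electronic energy between the separate, relaxed molecules of the two sides at ωB97M-V/def2-TZVP//B3LYP-D3(BJ)/def2-SVP in the gas phase was 19.3 kcal/mol too high.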